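Which bonds have to be made and broken in this step, `CC(=O)/[CH:6]=[N+:5](/C)[O-:4].FC(F)(F)[C:7]#[CH:9]>>CC(=O)[C@@H:6]1[N:5](C)[O:4][CH:9]=[C:7]1C(F)(F)F`?

The step drawn here, read from left to right, is a 1,3-dipolar cycloaddition of a nitrone to an alkyne.

The new bonds are C6-C7 and O4-C9. Nothing on the drawing breaks outright, but two bonds change as drawn: C6-N5 drops to a single bond, and C7-C9, a triple bond in the alkyne, becomes a double bond. In the nitrone, C6 carries one hydrogen and an acetyl group, and N5 carries a methyl group. N5 has a positive formal charge and O4 a negative one. The alkyne has a hydrogen on C9 and a trifluoromethyl group on C7. C6-C7 joins the carbon with the acetyl group to the carbon with the trifluoromethyl group, and O4-C9 joins the nitrone oxygen to the alkyne carbon with the hydrogen. The product is a five-membered ring of C6, N5, O4, C9 and C7, with zero formal charge on N5 and O4. C6 is a stereocentre, bound to hydrogen, the acetyl group, N5 and C7. The transition state is s-trans, with the oxygen of the carbonyl group on C6 on the side of its bond to C6 away from the double bond C6-N5.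

Every barrier here is an electronic energy at B3LYP-D3(BJ)/def2-SVP; barriers are heights above the separated molecules; no structure was relaxed in a solvent model: each such model acts on the gas-phase geometries as they are. For this step the calculation gives a barrier of 4.8 kcal/mol in the gas phase and of 7.3 kcal/mol in a conductor-like polarizable continuum model of acetonitrile; the shift with the change of medium is +2.5 kcal/mol. With 473 steps of this class counted, the median shift of the barrier is +3.8 kcal/mol; eight of ten lie between +2.3 kcal/mol and +5.1 kcal/mol; this step is one of the counted; it lies within that span. For a further step that belongs to this class, the class's rule gives that step's barrier in the conductor-like model of acetonitrile as the one in the gas phase plus 3.8 kcal/mol, the margin being 1.5 kcal/mol, the span's greatest distance from the median; that margin is on the change of medium alone. For the step at hand, 4.8 kcal/mol plus 3.8 kcal/mol gives 8.6 kcal/mol; computed in the conductor-like model of acetonitrile, the barrier is 7.3 kcal/mol, and that leaves 1.3 kcal/mol, inside the margin; with nothing added the gap would be 2.5 kcal/mol.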